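On seeing `c1(F)ccc(cc1)-c1c(-c2ccc(cc2)S(=O)(=O)C)nn(C[CH:4]=[CH2:2])c1.C1CCC([C:1]#[N+:7][O-:3])CC1>>S(=O)(C)(c1ccc(-c2c(-c3ccc(cc3)F)cn(n2)C[C@@H:4]2[CH2:2][C:1](=[N:7][O:3]2)C2CCCCC2)cc1)=O`, the forecaster reasoned that the new bonds would develop in a single transition state. This is a cycloaddition of a nitrile oxide to a terminal alkene. The substrate carries an allyl chain on a ring nitrogen of a pyrazole, and that pyrazole also bears a fluorophenyl group and a phenyl ring with a methylsulfonyl group. The terminal alkene consists of C4 and C2, with C2 as the methylene end and C4 joined to the methylene group of the chain. The cyclohexyl nitrile oxide holds the atoms C1, N7 and O3 in a row, with the cyclohexyl group on C1. The new bonds C2-C1 and C4-O3 form, C2-C4 falls to a single bond, and in the product C1-N7 is drawn as a double bond. The product carries a new five-membered ring with one nitrogen and one oxygen in it.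

The forecaster saw the structures, the changing bonds, the method and the questions, and no number. The forecaster judged the alkene essentially unactivated. It reasoned that the pyrazole nitrogen behind the methylene link would pull slightly through the sigma framework and give little electronic help. The cyclohexyl group on C1 was thought to be a mild donor that would not seriously hinder approach to the unsubstituted C2. The forecaster reasoned that a strongly exothermic step would keep the forming distances long at the saddle point. It expected good, unhindered overlap to bring C1 and C2 closer together than C4 and O3. It reasoned that the substituent on C4 would hold O3 at the greater distance. For the barrier, the forecaster thought that the large substrate and its polar sulfonyl group would bind the nitrile oxide beforehand. It argued that part of this binding would be lost at the transition state and that this loss would raise the barrier.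

Behind both geometries and energies stands the neural network potential OrbMol v2. The potential imitates ωB97M-V/def2-TZVPD. Geometries and energies both include a correction from a small network taught on like steps at the potential's target DFT level. Barriers are counted from the partners' complex, in gas-phase electronic energy. On the height of the step, the calculation finds an activation barrier of 16.9 kcal/mol. The blind forecast of 16.0 kcal/mol for the barrier turned out 0.9 kcal/mol too low. The barrier starts from one conformer and arrangement of the partners, and a lower one is not ruled out.

Turning to the bonds, charges and Wiberg bond orders were computed with GFN2-xTB. The saddle point carries a bond order of 1.69 for C2-C4 in the transition state, a bond order of 2.11 for C1-N7 and a bond order of 1.35 for N7-O3. The new bonds stand at a bond order of 0.27 for C2-C1 and a bond order of 0.19 for C4-O3. In the product, the new ring has a C2-C1 separation of 1.51 Å at the product end and C4-O3 at 1.44 Å at the end of the path. The optimised saddle point has C2-C1 of length 2.15 Å. The guess of 2.24 Å for C2-C1 turned out 0.09 Å too long. The carbon-oxygen contact in that structure comes out with C4-O3 at 2.31 Å at the saddle point. The forecast of 2.40 Å for C4-O3 lay 0.09 Å too long.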